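The reaction to be read is `C/[N:1]=[N+:3](\C)[N-:8]C(=O)C(F)(F)F.N#C[C:7]#[C:2]C#N>>C[N:1]1[N:3](C)[N:8](C(=O)C(F)(F)F)[C:2](C#N)=[C:7]1C#N`: N1-C7 forms, N8-C2 forms, N1-N3 drops to a single bond, and C7-C2 drops to a double bond.

As drawn, from left to right, this step is a 1,3-dipolar cycloaddition of an azimine to an alkyne.

The azimine holds three nitrogen atoms in a chain, N1, N3 and N8. N1 is doubly bonded to N3, and N3 is singly bonded to N8. As drawn, the formal positive charge stands on N3 and the formal negative charge on N8. N1 and N3 each carry a methyl group. N8 carries a trifluoroacetyl group: its carbonyl carbon is bonded directly to N8 and itself bears the trifluoromethyl group. The two ends of the chain therefore differ as drawn, with a methyl group on N1 and an acyl group on N8. The link between N3 and N8 is drawn as a single bond in the azimine and in the product alike.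

The alkyne is a chain of four carbon atoms capped by a nitrogen atom at each end. C7 and C2 are the two carbons of its triple bond, and each bears a cyano group, so the two alkyne carbons carry the same substituent as drawn. The labels alone tell them apart: C7 is the carbon that meets N1, and C2 is the carbon that meets N8.

The product is a ring of five atoms, running N1, N3, N8, C2, C7 and back to N1. Its three nitrogen atoms stand in a row, and its two carbon atoms are joined by the one double bond of the ring. Each nitrogen atom in the ring is bonded to three atoms, and the product as drawn carries no formal charge. Every substituent stays where it was: the methyl groups on N1 and N3, the trifluoroacetyl group on N8, and the cyano groups on C7 and C2.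

At the saddle point, the reacting atoms N1, N3, N8, C2 and C7 form a ring of five atoms.

Energies are electronic, at B3LYP-D3(BJ)/def2-SVP in the gas phase, counted from the complex of the two partners; how far a bond has come means the share made of its change in Wiberg bond order between the path's two ends. 11.7 kcal/mol is the barrier, -50.3 kcal/mol the reaction energy. The saddle point has N1-C7 at 2.14 Å (bond order 0.33) and N8-C2 at 2.11 Å (bond order 0.32). There the two forming bonds have come 31% of their way on the mean; in its class, 158 steps computed alike, the median is 30% and eight of ten lie between 28% and 32%: this step lies at the upper edge of that span, within a point of its end. Cut in two at their median reaction energy, -51.5 kcal/mol, these steps stand so: the more downhill half has its saddle points at a median of 29%, the other half at 30%: within a point of each other: in this class the two halves do not part; this step is of the less downhill half. Its class beside two others computed alike, in the order of their median reaction energies; each gives that median and the median of how far the bonds have come at the saddle points: this step's own class, 158 steps: -51.5 kcal/mol, 30%; 2,117 steps of the kind a Claisen-type [3,3]-sigmatropic rearrangement of an allyl vinyl or allyl aryl ether, sulfide or amine: -16.3 kcal/mol, 44%; 44 steps of the kind a loss of carbon dioxide from a 1,3,4-oxathiazol-2-one to a nitrile sulfide: +8.6 kcal/mol, 62%. Within 2 points of the median of this step's class: there lie eight of ten or more of its steps, and so much a next step of the class has to allow for.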